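The question is which bonds change, and between which atoms, on going across the step `C[N+:1](C)([O-:5])[CH2:4]/[CH:6]=[CH:3]/c1ccco1>>C[N:1](C)[O:5][C@@H:3](c1ccco1)[CH:6]=[CH2:4]`.

On the left, N1 bears a formal positive charge and carries two methyl groups beside the methylene carbon C4, while O5, bonded to N1, bears a formal negative charge. C4 is allylic: it is bonded to C6, and C6 is double-bonded to C3, with the double bond drawn trans. C3 carries a furan ring, joined through the ring carbon next to the ring oxygen.

The step drawn here, read from left to right, is a [2,3]-Meisenheimer rearrangement of an allylic amine oxide.

The reactant `C[N+:1](C)([O-:5])[CH2:4]/[CH:6]=[CH:3]/c1ccco1` is that amine oxide, a single molecule with two opposite formal charges. The product `[CH2:4]=[CH:6][C@@H:3]([O:5][N:1](C)C)c1ccco1` is also a single molecule, a hydroxylamine with no formal charge on any atom. The atoms that change their bonds form the chain O5, N1, C4, C6, C3 in the reactant, and the new bond joins the two ends of that chain. C3-O5 forms, linking the oxygen to the carbon that bears the furan ring. C4-N1 breaks, which parts the methylene carbon from the nitrogen. C3-C6 drops to a single bond. C6-C4 rises to a double bond, and C4 is now the terminal methylene of a vinyl group. C3 is a stereocentre on the product side, drawn with one configuration.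

In this class one molecule becomes another; a reaction energy here is the product side's energy less the reactant side's, taken between the reactant and the product, each at its lowest located minimum; everything here is at B3LYP-D3(BJ)/def2-SVP in the gas phase, the geometries and harmonic frequencies too. This step's reaction energy is -9.2 kcal/mol in electronic energy and -10.1 kcal/mol with zero-point energy: a correction of -0.9 kcal/mol. Every vibration keeps some energy even at absolute zero, its zero-point energy, and the correction is the change of that energy; the number of molecules stays the same, so no free motion is traded for vibration: the correction comes from vibrations that have grown stiffer or softer. Leaving the class aside and counting all 17,607 computed steps in which one molecule becomes another, none larger than 26 non-hydrogen atoms, 0.0 kcal/mol is the median correction, and from -0.9 kcal/mol to +1.9 kcal/mol lie four in five; without a class to go by, the rule by the count of molecules gives the estimate: the electronic reaction energy itself, with a margin of 1.9 kcal/mol. For the 91 steps counted in this class alone the correction has a median of -0.6 kcal/mol and spans -1.0 kcal/mol to -0.1 kcal/mol in four cases of five; the step told here stands inside that range. With the class known, take 0.6 kcal/mol off a further step's electronic reaction energy to get the one with zero-point energy, with a margin of 0.5 kcal/mol (how far that range reaches from its median: at least four in five of the counted steps stay within that margin); neither margin says how accurate a reaction energy is at this level: each measures the spread of the correction; a class whose margin is over half of its median (0.5 kcal/mol on 0.6 kcal/mol) settles the correction's sign in four cases of five and leaves its size between -1.0 kcal/mol and -0.1 kcal/mol: the sign carries over, the amount does not. Here the rule by the count of molecules leaves -9.2 kcal/mol as it stands, and the calculation gives -10.1 kcal/mol: a gap of 0.9 kcal/mol, inside that rule's margin of 1.9 kcal/mol. With the class's median instead, -9.2 kcal/mol less 0.6 kcal/mol makes -9.8 kcal/mol, 0.3 kcal/mol away from the computed -10.1 kcal/mol, inside the class's margin of 0.5 kcal/mol; the nearer estimate is the class's.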